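Which bonds have to be made and broken in `COC(=O)[C:9]#[N+:2][S-:1].CC[C:3]#[C:8]C(=O)OC>>CC[c:3]1[c:9](C(=O)OC)[n:2][s:1][c:8]1C(=O)OC`, what does each side of the step consist of, and where does this step stand in its class?

As drawn, from left to right, this step is a 1,3-dipolar cycloaddition of a nitrile sulfide to an alkyne.

Two bonds form: C9-C3 and S1-C8. Neither reactant has a ring, and each new bond joins an atom of one reactant to an atom of the other. The product holds every atom of both reactants, and no drawn link between two atoms is gone. The triple bonds C9-N2 and C3-C8 stand in the reactants; in the product both atom pairs are ring bonds, each a double bond in one Kekulé form of the ring.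

The molecule `COC(=O)[C:9]#[N+:2][S-:1]` is the nitrile sulfide: a chain of C9, N2 and S1, with a positive formal charge on N2 and a negative one on S1. S1 is terminal and bonded to N2 alone, and C9 carries a methyl ester group through its carbonyl carbon. The molecule `CC[C:3]#[C:8]C(=O)OC` is the alkyne: C3 carries an ethyl group and C8 a methyl ester group. The product `CC[c:3]1[c:9](C(=O)OC)[n:2][s:1][c:8]1C(=O)OC` is an isothiazole, a five-membered ring with S1 and N2 adjacent and with no formal charge on any atom. The ethyl-bearing C3 is bonded to C9, and the ester-bearing C8 is bonded to S1. The ring carbon C3 has a ring neighbour bearing an ester group on each side.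

The energies are electronic, in the gas phase; reaction energies are differences between the separate, relaxed molecules of the two sides; only the level of the energy changes: the geometries are those of B3LYP-D3(BJ)/def2-SVP. From B3LYP/def2-SVP to B3LYP-D3(BJ)/def2-SVP this step's reaction energy goes from -78.3 kcal/mol to -88.8 kcal/mol; the shift is -10.5 kcal/mol. For this class (396 counted steps), shifts run from -10.6 kcal/mol to -7.0 kcal/mol in eight cases of ten, with a median of -8.8 kcal/mol; this step, one of those counted, lies inside that span. As to a further step of the class, take 8.8 kcal/mol off the value at B3LYP/def2-SVP, and the result estimates its reaction energy at B3LYP-D3(BJ)/def2-SVP; the margin is 1.8 kcal/mol (how far the span above reaches from its median); that margin is on the change of level alone. Applied to this step, the rule turns -78.3 kcal/mol into -87.1 kcal/mol (less 8.8 kcal/mol), against -88.8 kcal/mol at B3LYP-D3(BJ)/def2-SVP, 1.7 kcal/mol away, inside the margin.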